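Question: for the reaction `CS(=O)(=O)[N:2]=[N+:1]=[N-:6].CO[C:3]#[C:5]C>>CO[c:3]1[n:2](S(C)(=O)=O)[n:1][n:6][c:5]1C`, which bonds change, in what sequence, and how high is the barrier?

The answer starts with the groups on the reacting atoms. The azide is a chain of three nitrogens, N2, N1 and N6. N2 carries the methanesulfonyl group, N1 stands in the middle with the formal positive charge, and N6 is the terminal atom with the formal negative charge. In the alkyne, C3 and C5 are joined by the triple bond. C3 carries the methoxy group and C5 carries the methyl group. All three groups stay where they are in the product, with the methanesulfonyl group on N2, the methoxy group on C3 and the methyl group on C5. The ring of the product has five members, three of them nitrogen and two of them carbon. Two bonds form, N2-C3 and N6-C5, and they join the methoxy carbon to the sulfonylated nitrogen and the methyl carbon to the terminal nitrogen. N1-N6 and C3-C5 are both drawn as ring bonds in the product.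

The step drawn here, read from left to right, is a 1,3-dipolar cycloaddition of an azide to an alkyne.

The path runs in one stage. Throughout this answer, energies are given in electronic energy at B3LYP-D3(BJ)/def2-SVP in the gas phase and a barrier is counted from the complex of the two partners, unless something else is named. For the two new bonds, by bond order is meant the Wiberg bond order in the IAO basis.

Where on the path does the transition state lie? The transition state is reached at 23% of the stretch of the path in which the bonds change. Look there at N2 and C3 on one side of the ring being built and at N6 and C5 on the other: the point at 23% of the stretch of the path in which the bonds change has an electronic energy at B3LYP-D3(BJ)/def2-SVP in the gas phase of 17.4 kcal/mol above the complex of the two partners, with 2.57 Å for N2-C3 (bond order 0.12), 2.02 Å for N6-C5 (0.37).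

How high is this point as a barrier? The calculation has a barrier of 17.4 kcal/mol in electronic energy above the complex of the two partners at B3LYP-D3(BJ)/def2-SVP in the gas phase. Beside it stands a barrier of 21.2 kcal/mol in electronic energy above the complex of the two partners at ωB97M-V/def2-TZVP//B3LYP-D3(BJ)/def2-SVP in the gas phase.

Which of the two new bonds has come further at the transition state? At the transition state, N2-C3 is less advanced than N6-C5.

How far have the two come on average at that point? At the transition state the two forming bonds stand, on average, at 19% of their change in bond order; under 40% counts as early and over 60% as late, so it is early; the per cent of the stretch measures something else, the place on the way.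

Do the two bonds change together or one after the other? Along the path N2-C3 lags behind N6-C5. Bond by bond, N6-C5 reaches half of its change at 37% of the stretch of the path in which the bonds change, while N2-C3 reaches half of its change at 70% of that stretch.

Turn once more to the atoms N2, C3, N6 and C5: the point at 76% of the stretch of the path in which the bonds change has an electronic energy at B3LYP-D3(BJ)/def2-SVP in the gas phase of 12.7 kcal/mol below the complex of the two partners, with 1.88 Å for N2-C3 (bond order 0.69), 1.41 Å for N6-C5 (1.12).

From the point at 76% of that stretch the energy has 48.2 kcal/mol yet to fall to the minimum at the product end of the path. The step as a whole has a -60.9 kcal/mol reaction energy in electronic energy between the minima at the two ends of the path at B3LYP-D3(BJ)/def2-SVP in the gas phase.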